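Which bonds change in the step `c1coc([C:2]#[N+:6][N-:3][C:1]2=[C:5]([CH3:9])CCC2)c1>>c1coc(/[CH:2]=[N:6]/[N:3]=[C:1]2/CCC[C:5]2=[CH2:9])c1`, and what margin belongs on the barrier of a further step of its class? In `[CH3:9][C:5]1=[C:1]([N-:3][N+:6]#[C:2]c2ccco2)CCC1`, the nitrile carbon C2 bears a furan ring through the ring carbon next to the oxygen and is triply bonded to N6, which carries a formal positive charge. N6 is bonded to N3, which carries a formal negative charge and stands on C1. C1 belongs to a five-membered carbocycle and is doubly bonded to its ring neighbour C5; three methylene groups complete that ring. C5 bears the methyl carbon C9, and H9 is one of the three hydrogens on C9. The step drawn here, read from left to right, is a [1,6] shift of hydrogen from a methyl group, cis to the dipole on the far carbon of the vinyl group, to the nitrile carbon of an N-vinyl nitrile imine, giving an azine. This shift is one of two rival steps of this nitrile imine, and this calculation does not show it to beat the other, ring closure to a 4H-pyrazole. The product is `[CH2:9]=[C:5]1CCC/[C:1]1=[N:3]/[N:6]=[CH:2]/c1ccco1`. H9 leaves C9 and passes to C2: H9-C2 forms and H9-C9 breaks, and C2 then bears the former H9 and the furan ring. C9-C5 rises to a double bond, and C9 becomes a methylene end outside the ring. C1-N3 rises to a double bond, C5-C1 drops to a single bond, and N6-C2 drops to a double bond. N3 and N6 carry no formal charge in the product. As its zero a barrier has the reactant at its lowest located minimum; one level serves throughout, B3LYP-D3(BJ)/def2-SVP, and the energies are electronic; a solvent model enters by single points alone, on the geometries optimised in the gas phase. For this step a barrier of 26.3 kcal/mol in the gas phase stands beside one of 25.1 kcal/mol in a conductor-like polarizable continuum model of acetonitrile: a change of -1.2 kcal/mol. Taking the 99 counted steps of the class together, the barrier shifts by a median of -0.7 kcal/mol, in eight of ten steps by -1.1 kcal/mol to -0.3 kcal/mol; this step is one of the counted; it lies below that span. With a further step of the class in view, to get the barrier in the conductor-like model of acetonitrile, take 0.7 kcal/mol off the one in the gas phase, plus or minus 0.4 kcal/mol, the farthest that the span runs from its median; the margin takes up the spread of the shift: how near a continuum model comes to a real solvent is another matter; at 0.4 kcal/mol the margin is over half of the median's 0.7 kcal/mol: the rule says which way the barrier shifts rather than how far. With this step's own numbers the rule reads 26.3 kcal/mol less 0.7 kcal/mol, or 25.6 kcal/mol; in the conductor-like model of acetonitrile the calculation finds 25.1 kcal/mol, so that 0.5 kcal/mol lies between the two, outside the margin; had nothing been taken off, 1.2 kcal/mol would lie between the two.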